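`COC/[N:7]=[C:5](\C)[O:9][C:1](C)=O>>COC[N:7]([C:5](C)=[O:9])[C:1](C)=O`

`CC(C)C/[N:7]=[C:5](\C)[O:9][C:1](C)=O>>CC(C)C[N:7]([C:1](C)=O)[C:5](C)=[O:9]`

Taken from left to right as drawn, the one reaction is a Mumm rearrangement and so is the other.

The methoxymethyl member and the isobutyl member have the same labelled reacting atoms and the same bond changes. In each, the left-hand side is a single molecule in which N7 is double-bonded to C5. C5 also carries a methyl group and O9, and O9 is bonded to C1, the carbonyl carbon of an acetyl group. The right-hand side is again a single molecule, in which N7 carries two acetyl groups, one attached through C1 and the other through C5. N7-C1 forms and O9-C1 breaks. C5-O9 rises to a double bond and C5-N7 drops to a single bond. The one group that is changed stands on N7, on the left-hand side and on the right-hand side. It is joined to N7 through a methylene carbon, which bears a methoxy group in the methoxymethyl member and an isopropyl group in the isobutyl member. The group therefore sits on an atom whose bonds change. On the left-hand side, C5 stands next to N7, and C1 is further off, beyond O9. On the right-hand side, C1 and C5 both stand next to N7.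

A difference of 1.0 kcal/mol or less is too close to call; above that, the lower reaction energy is the more negative or less positive one; one definition serves both members: right-hand side less left-hand side, taken between the reactant and the product, each at its lowest located minimum; the reaction energies compared come from the single level B3LYP-D3(BJ)/def2-SVP, for the gas phase; neither kind of energy has structures of its own: structures and harmonic frequencies are those of B3LYP-D3(BJ)/def2-SVP; the conditions behind a free energy are an ideal gas at 1 atm for each molecule, and 298.15 K. In electronic energy the reaction energy of the methoxymethyl member is -20.4 kcal/mol and that of the isobutyl member -17.6 kcal/mol: the methoxymethyl member is lower in reaction energy by 2.8 kcal/mol. In free energy, -18.0 kcal/mol is computed as the reaction energy of the methoxymethyl member, -15.6 kcal/mol as that of the isobutyl member: the methoxymethyl member is lower in reaction energy by 2.4 kcal/mol. The difference, the isobutyl member's reaction energy less the methoxymethyl member's, is itself a reaction energy: that of a formal exchange, the isobutyl member's reaction run forwards and the methoxymethyl member's run backwards. The step from electronic energy to free energy changes the reaction energy of the methoxymethyl member by +2.4 kcal/mol and that of the isobutyl member by +2.0 kcal/mol; the difference was +2.8 kcal/mol and becomes +2.4 kcal/mol: a change of 0.4 kcal/mol. For 136 pairs from 109 reactions of the class, signs aside, the median is 1.6 kcal/mol for a reaction energy's shift and 0.6 kcal/mol for a difference's change, and 1.0 kcal/mol bounds the change in eight pairs out of ten; a lower member is named in electronic energy in 96 pairs; in free energy that member stays lower in 91, gives way in none, and the call is too close in 5; this pair was itself counted. If the pair is a new one of this class, the difference in free energy can be put equal to the one in electronic energy, a rule that is off by 1.0 kcal/mol or less eight times out of ten; in 91 of the 96 ranked pairs the lower member stays the same; one reaction energy alone shifts by 1.6 kcal/mol in the median, at least double the 0.6 kcal/mol of a difference; the accuracy of the harmonic treatment is not what these counts test. Carried over unchanged, this pair's difference would be off by 0.4 kcal/mol, within the 1.0 kcal/mol allowed; the methoxymethyl member stays the lower member, in electronic energy and in free energy.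

How often such an estimate holds was counted on some computed cases of the class; for further cases it may hold less often.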